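The forecaster's first sight was the drawn step, `[CH:1]#[N+:5][CH2-:7].COC(OC)[C:8]1=[CH:2]CCC1>>COC(OC)[C@:8]12CCC[C@H:2]1[CH2:7][N:5]=[CH:1]2`. The step drawn here, read from left to right, is a 1,3-dipolar cycloaddition of a nitrile ylide to an alkene. In the drawing, partner A is `[CH:1]#[N+:5][CH2-:7]`, which bears C1, N5 and C7, and partner B is `COC(OC)[C:8]1=[CH:2]CCC1`, which bears C2 and C8. C1 and C7 are the two end carbons of the three-atom chain of partner A. C2 and C8 are the two carbons of the ring double bond of partner B. C8 carries the acetal group and C2 carries a hydrogen. The new bonds C1-C8 and C7-C2 form in the same step. The product holds a new five-membered ring fused to the original carbocycle.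

The forecaster reasoned that both bonds would form in one transition state, though to different extents. It reasoned that C7 would be the more nucleophilic end (probably a mistake, as in a nitrile ylide that end is usually the nitrile carbon, here C1) and that C2 would be the less encumbered partner for C7. The forecaster expected C7-C2 to be the shorter of the two forming bonds at the transition state. It thought that C1-C8 should be the longer one, since C8 would become quaternary and would already carry the acetal group. The forecaster judged that the dipole was high in energy and that the new bonds would be strong, so an early transition state should result, with both bonds still long. The forecaster assumed that the substitution at C8 should raise the barrier somewhat above that of a bare alkene.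

Now the calculation. It locates a saddle point with a single imaginary frequency of 391i cm-1, and the path has a single stage. The first distance to examine joins the ylide carbon to the ring carbon that bears the hydrogen. The optimised structure has a C7-C2 distance of 2.48 Å at the transition state. The forecast of 2.25 Å for C7-C2 is 0.23 Å shorter than the calculated value. On the other side of the forming ring, the same structure shows a C1-C8 distance of 2.41 Å. The forecast of 2.50 Å for C1-C8 is 0.09 Å longer than the calculated value and counts as a hit. Set side by side, C1-C8 at the transition state, 2.41 Å, is shorter than C7-C2, 2.48 Å. The forecast that C7-C2 would be the shorter forming bond does not hold. The ring closure ends with a C1-C8 distance of 1.52 Å at the product end of the path and a C7-C2 distance of 1.55 Å.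

For the state of the bonds, by bond order is meant the Wiberg bond order in the IAO basis, by charge the IAO charge, at B3LYP-D3(BJ)/def2-SVP. How far have the new bonds come at the saddle point? The bond order of C1-C8 at the transition state, 0.22, and that of C7-C2, 0.24, are about the same. The saddle point also carries a bond order of 1.61 for C8-C2 at the transition state and a bond order of 1.45 for N5-C7. C1-C8 has covered 23% of the way to its product bond order, and C7-C2 has covered 24% of the way to its product bond order. C7-C2 and C1-C8 are about equally far along at the transition state, and along the path C7-C2 and C1-C8 change together. The structure has a synchronicity of 0.97 at the transition state. In the motion across the saddle point, C1-C8 makes up 46% of the stretching of the two forming bonds in the imaginary mode, and C7-C2 makes up 54% of the stretching of the two forming bonds in the imaginary mode. The two forming bonds have made 24% of their change in bond order on average at the transition state. The blind forecast that the transition state would be early holds: this is an early transition state.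

There remains the energy of the step. The level is ωB97M-V/def2-TZVP//B3LYP-D3(BJ)/def2-SVP in the gas phase, the energies are given in enthalpy and a barrier is counted from the complex of the two partners, unless something else is named. What the partners pay to reach the saddle point comes next: the electronic distortion energy of partner A at B3LYP-D3(BJ)/def2-SVP in the gas phase, 11.4 kcal/mol, is larger than that of partner B, 5.0 kcal/mol. Against that cost stands an electronic interaction energy of -11.8 kcal/mol between the two distorted partners at the transition state at B3LYP-D3(BJ)/def2-SVP in the gas phase. The whole step ends with a -67.6 kcal/mol reaction energy in enthalpy between the minima at the two ends of the path at ωB97M-V/def2-TZVP//B3LYP-D3(BJ)/def2-SVP in the gas phase. For the climb itself, on the geometries optimised at B3LYP-D3(BJ)/def2-SVP, the saddle point's and those of the minima on both sides, the barrier in enthalpy above the complex of the two partners in the gas phase comes to 10.5 kcal/mol at B3LYP-D3(BJ)/def2-SVP, 11.2 kcal/mol at M06-2X/6-311+G(d,p), 12.5 kcal/mol at ωB97X-D/def2-SVP, 13.5 kcal/mol at ωB97X-D/def2-TZVP and 11.7 kcal/mol at ωB97M-V/def2-TZVP. The blind forecast of 11.0 kcal/mol for the barrier in enthalpy above the complex of the two partners at ωB97M-V/def2-TZVP//B3LYP-D3(BJ)/def2-SVP in the gas phase lies 0.7 kcal/mol under the calculated value and counts as a hit.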